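In `C[C@@H:1]1[CH:2]=[C:7](c2cccc(F)c2)[CH2:9][N:8]=[N:3]1>>C/[CH:1]=[CH:2]/[C:7](c1cccc(F)c1)=[CH2:9].[N:8]#[N:3]`, a methyl group and a hydrogen sit on C1, two hydrogens sit on C9, and a phenyl group with fluorine in a meta position sits on C7, the ring carbon next to C9. As drawn, from left to right, this step is a retro-Diels-Alder loss of dinitrogen from a 3,6-dihydropyridazine to a diene. The left side holds one molecule, a six-membered ring of four carbons and two nitrogens, and C1 is its one stereocentre. The right side holds two molecules, an open-chain diene and dinitrogen. The two ring bonds to nitrogen, C1-N3 and C9-N8, break, which opens the ring and leaves N8 and N3 as a separate molecule. N8-N3, a double bond in the ring, is a triple bond in dinitrogen. C1-C2 rises to a double bond and C7-C9 rises to a double bond, while C2-C7, the carbon-carbon double bond of the ring, drops to a single bond. Every bond with a new double or triple drawing joins a pair of atoms already bonded in the reactant. C1 and C9, the two carbons that part from nitrogen, stand at the two ends of the four-carbon diene unit, with C9 as its terminal methylene. The stereocentre at C1 is gone on the product side: C1 is an alkene carbon bearing the methyl group, and the C1-C2 double bond is drawn trans, with the methyl group and C7 on opposite sides. Both reaction energies are taken between the separate, relaxed molecules of the two sides, the reactant side's energy being taken off the product side's; in this class one molecule becomes two; geometries, harmonic frequencies and energies are all computed at B3LYP-D3(BJ)/def2-SVP in the gas phase. The electronic reaction energy of this step, -30.3 kcal/mol, becomes -34.3 kcal/mol with zero-point energy: the correction amounts to -4.0 kcal/mol. The correction is a change in zero-point energy, the energy that every vibration keeps even at absolute zero: where one molecule splits, some of its vibrations turn into translation and rotation of the two parts, which takes from the product side's zero-point energy. Class aside, over 8,144 computed steps in which one molecule becomes two, none larger than 24 non-hydrogen atoms, the median correction is -3.8 kcal/mol, four in five from -5.0 kcal/mol to -2.4 kcal/mol; where no class is known, take 3.8 kcal/mol off the electronic reaction energy and keep a margin of 1.4 kcal/mol. Among 345 counted steps of this class the median correction is -4.0 kcal/mol; -4.3 kcal/mol to -3.7 kcal/mol holds four in five; this step's own correction lies inside that range. Knowing the class sharpens the estimate: take 4.0 kcal/mol off the electronic reaction energy of a further step to reach the one with zero-point energy, margin 0.3 kcal/mol (how far that range reaches from its median); both margins are on the correction between the two kinds of energy, neither on the level's own error. The coarser rule, worked on this step, gives -34.1 kcal/mol where the calculation has -34.3 kcal/mol: 0.2 kcal/mol apart, inside the coarser rule's margin of 1.4 kcal/mol. The class's rule on this step: -30.3 kcal/mol less 4.0 kcal/mol gives -34.3 kcal/mol, which is the computed value to the tenth; here the class's rule comes nearer. With the geometries unchanged, a better level, ωB97M-V/def2-TZVP, gives this step an electronic reaction energy of -35.4 kcal/mol.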